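Look at the left-hand side of each of these drawings: `O[CH:7]=[CH2:3].C[CH:6]=[N+:4]=[CH-:9]>>C[CH:6]1[N:4]=[CH:9][CH2:3][CH:7]1O`, the first reaction, and `[H]/N=[C:10](CO)\[O+:5]=[C-:1]\[H]>>[H]/N=[C:10](/CO)[CH:1]=[O:5]`, the second reaction. On the left of the first reaction you see two separate molecules. One is an alkene of two carbons: C7 carries a hydroxyl group, C3 is a methylene end, and a double bond joins the two. The other is a chain of three atoms with a methyl group at one end. C6 carries that methyl group and one hydrogen, N4 stands in the middle with a formal plus charge, and C9 at the other end carries one hydrogen and a formal minus charge. N4 has a double bond on each side, to C6 and to C9.

On the left of the second reaction you see a single molecule, and it carries formal charges too. C10 is its centre, with three neighbours: a nitrogen that holds one hydrogen and is double-bonded to C10, a hydroxymethyl group, and O5. O5 carries a formal plus charge and is double-bonded to C1, and C1 closes the molecule with one hydrogen and a formal minus charge. The oxygen therefore stands between two carbons, C10 and C1.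

Now take the changes, one reaction at a time. What can the two ends of the chain bond to? The alkene offers its two carbons. C9 bonds to C3, so C3-C9 forms, and C6 bonds to C7, so C7-C6 forms. In the same step C7-C3 drops to a single bond and C6-N4 drops to a single bond. Count round the new ring: C6, N4, C9, C3, C7 and back to C6, which makes five atoms, four carbons and one nitrogen. N4 keeps a double bond, now to C9 alone, and carries no charge. The hydroxyl group stays on C7, the methyl group stays on C6, and these two carbons are neighbours in the ring. C3 is now the ring's methylene, lying between C9 and C7. What stands at the end that was absent at the start is a five-membered ring with no formal charge anywhere.

What happens to the single molecule on the other side? C10-O5 breaks and C10-C1 forms, so C1 moves onto C10 and O5 stays attached to C1. The oxygen that stood between two carbons now closes the chain as part of a formyl group: C1 keeps its hydrogen, and C1 and O5 are double-bonded in both drawings. C10 keeps its nitrogen and its hydroxymethyl group, and its third neighbour is C1 where it was O5. At the transition state the reacting atoms C10, O5 and C1 form a ring of three atoms. The molecule on the right has no ring and no formal charge, and it holds a new link between two carbons.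

Set the two side by side. In both drawings the left side has a plus charge on an atom other than carbon, right beside a carbon with a minus charge, and in both the right side is free of formal charges. Each reaction ends with a new link between carbons, and both products hold a carbon-nitrogen double bond and a hydroxyl group. They part in what becomes of the skeleton. The first reaction closes two chains into one ring and breaks no bond outright, while the second reaction reshuffles one chain, with one bond broken and no ring on the right.

Count what enters on the left of each arrow, and check which atoms carry the changes: two molecules go into the first reaction, one into the second reaction; in neither is a hydrogen among the atoms whose bonds form or break. With the drawings read, you can turn to the calculation. The level is ωB97M-V/def2-TZVP on geometries from B3LYP-D3(BJ)/def2-SVP in the gas phase throughout; the first reaction's barriers are counted from the separated molecules, the second's from the minimum at the reactant end of the path. A frequency calculation at B3LYP-D3(BJ)/def2-SVP gives the zero-point and thermal terms; the temperature is 298.15 K. From electronic energy to free energy, the first reaction's barrier in kcal/mol reads 12.0 (electronic energy), 13.2 (zero-point energy added), 12.5 (enthalpy), 25.1 (free energy, harmonic, 1 atm), 23.3 (free energy, low modes after Grimme, 1 M). The second reaction's barrier in kcal/mol: electronic energy 24.9; with zero-point energy 23.6; enthalpy 23.4; free energy (harmonic, 1 atm) 24.0; free energy (low modes after Grimme, 1 M) 24.0. Go back to the left-hand side of each drawing and count the molecules there once more. At 298.15 K a move of the standard state from 1 atm to 1 M takes 1.9 kcal/mol (RT ln 24.46) off a free-energy barrier where two molecules become one saddle point, as in the first reaction; where one species goes in, as in the second reaction, it changes nothing. What is left of the last step once the standard state is set aside, +0.1 in the first reaction and 0.0 kcal/mol in the second, is the low modes' treatment after Grimme.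

Keep the ring closure of the first reaction and the carbon shift of the second reaction in view: adding zero-point energy moves the second reaction's barrier by -1.3 and the first reaction's by +1.2 kcal/mol: the second reaction's step is the lower by 2.5 kcal/mol. Now hold the two drawings next to each other, ring against chain: in electronic energy the second reaction's barrier is the higher by 12.9 kcal/mol; in free energy (low modes after Grimme, 1 M) the two lie within 1.0 kcal/mol of each other: the gap has closed to within that mark. The first reaction joins two molecules into one ring, and the second reaction turns one molecule into one molecule. The gap between the two barriers, the first reaction's less the second's, is -12.9 kcal/mol in electronic energy and -0.7 kcal/mol in free energy (low modes after Grimme, 1 M): a change by +12.2 kcal/mol, made up of +2.5 from zero-point energy, -0.5 from the step to enthalpy, +12.0 from the step to free energy and -1.8 kcal/mol from the last step. No step moves the gap as far as the step to free energy; what the step to free energy gives, the last step takes back in part. Once again the ring-forming pair and the lone rearranging molecule stand opposite each other: from enthalpy to free energy (harmonic, 1 atm) the first reaction's barrier shifts by +12.6 and the second reaction's by +0.6 kcal/mol; 12.0 kcal/mol lies between the two steps, and the higher one is the first reaction's. Two molecules are one structure at the saddle point of the ring closure: the first reaction's step from enthalpy to free energy (harmonic, 1 atm), +12.6 kcal/mol, by its parts: +10.6 from translation, +5.2 from rotation, -3.2 kcal/mol from vibrations. One molecule is still one structure at its saddle point, where the carbon shift happens: the second reaction's step from enthalpy to free energy (harmonic, 1 atm), +0.6 kcal/mol, by its parts: 0.0 from translation, 0.0 from rotation, +0.6 kcal/mol from vibrations. Put the two counts of molecules on the left of the arrows next to each other: translation and rotation, the motion of whole molecules, move the first reaction's barrier by +15.8 and the second reaction's by 0.0 kcal/mol: in the first reaction the vibrations give back a part of what the lost motion costs. For your pair of reactions, the step from enthalpy to free energy is the higher for the reaction from two molecules, as in 100 of 100 pairs of this kind. Two molecules that move and turn freely become one structure at the saddle point; motions of whole molecules become vibrations, entropy is lost, and at 298.15 K that loss raises the free-energy barrier.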